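What the forecaster had: the two structures, the list of bonds that change, the level, the medium and the question. What it lacked: every number of the calculation. For later use, the reaction as drawn: `Clc1ccc([C:9]#[N+:6][S-:3])cc1.COC(=O)[CH:8]=[CH2:1]>>COC(=O)[C@@H:8]1[S:3][N:6]=[C:9](c2ccc(Cl)cc2)[CH2:1]1`. The step drawn here, read from left to right, is a 1,3-dipolar cycloaddition of a nitrile sulfide to an alkene. Partner A is `[S-:3][N+:6]#[C:9]c1ccc(Cl)cc1`, which bears S3, N6 and C9, and partner B is `[CH2:1]=[CH:8]C(=O)OC`, which bears C1 and C8.

Reading the structures first. In partner A the chain runs S3, N6, C9, with the chlorophenyl ring on C9. The formal charges are minus on S3 and plus on N6, and C9-N6 is drawn as a triple bond. In partner B the ester group sits on C8, and C1 is the methylene end. C9-C1 and S3-C8 are the two new bonds. C1-C8 drops to a single bond, and C9-N6 is drawn double in the product. The product holds a five-membered ring of sulfur, nitrogen and three carbons.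

The forecaster pictured the two new bonds as different in nature. The forecaster reasoned that two carbons would have to come close before much bonding existed at C9-C1. For S3-C8 it expected something else. It thought that the diffuse lone pairs on sulfur would overlap at long range. It reasoned that the final carbon-sulfur bond would be long, and it expected the ester group on C8 to delay closure at that centre. The forecaster argued that a reactive, high-energy dipole should keep the electronic barrier down. It expected the free energy to carry an extra cost for organising two molecules into one transition state. The forecaster concluded that both bonds would still be long at the transition state, and it judged that the transition state should be early.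

Now the calculation. The path has a single stage. The saddle point carries a single imaginary frequency of 306i cm-1. C9-C1 makes up 77% of the stretching of the two forming bonds in the imaginary mode, and S3-C8 makes up 23% of the stretching of the two forming bonds in the imaginary mode.

Next, how high the climb goes. Barriers are counted from the complex of the two partners; unless something else is named they are given in free energy (harmonic, 1 M), in the gas phase, at ωB97M-V/def2-TZVP//B3LYP-D3(BJ)/def2-SVP. For this step the calculation gives a barrier in free energy (harmonic, 1 M) above the complex of the two partners at ωB97M-V/def2-TZVP//B3LYP-D3(BJ)/def2-SVP in the gas phase that comes to 15.7 kcal/mol. The blind forecast of 17.5 kcal/mol for the barrier in free energy (harmonic, 1 M) above the complex of the two partners at ωB97M-V/def2-TZVP//B3LYP-D3(BJ)/def2-SVP in the gas phase came out 1.8 kcal/mol too high, which counts as a hit. The step as a whole comes with a reaction energy of -38.9 kcal/mol in free energy (harmonic, 1 M) between the minima at the two ends of the path at ωB97M-V/def2-TZVP//B3LYP-D3(BJ)/def2-SVP in the gas phase.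

Which partner pays for reaching the saddle geometry? The electronic distortion energy of partner B at B3LYP-D3(BJ)/def2-SVP in the gas phase, 3.2 kcal/mol, is smaller than that of partner A, 12.3 kcal/mol. Set against that stands an electronic interaction energy of -14.9 kcal/mol between the two distorted partners at the transition state at B3LYP-D3(BJ)/def2-SVP in the gas phase. On the orbital side, the gap from the HOMO of partner A to the LUMO of partner B at B3LYP-D3(BJ)/def2-SVP, 4.4 eV, is smaller than the gap from the HOMO of partner B to the LUMO of partner A at B3LYP-D3(BJ)/def2-SVP, 5.5 eV.

Then the two forming bonds, one at a time. The optimised structure has a C9-C1 distance of 2.25 Å at the transition state. The forecast of 2.20 Å for C9-C1 came out 0.05 Å too short, which counts as a hit. The sulfur side shows an S3-C8 distance of 2.80 Å. The forecast of 2.55 Å for S3-C8 came out 0.25 Å too short. For comparison, the closed ring has a C9-C1 distance of 1.52 Å at the product end of the path and an S3-C8 distance of 1.88 Å.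

How far have the bonds come? By bond order is meant the Wiberg bond order in the IAO basis, at B3LYP-D3(BJ)/def2-SVP. The forming pair shows a C9-C1 bond order of 0.28 at the transition state and an S3-C8 bond order of 0.20. The bonds already present in the partners carry a C9-N6 bond order of 2.12 and a C1-C8 bond order of 1.64. C9-C1 has made 28% of its change in bond order, and S3-C8 has made 21% of its change in bond order. On average the two forming bonds stand at 25% of their change in bond order. The blind forecast that the transition state would be early holds: the transition state is early.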